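`O=[N+]([O-])c1cccc(-c2cc[c:7](-[c:2]3[n:9][o:3][c:5](=O)[o:4]3)cn2)c1`

Student: How does the five-membered ring in this molecule come apart when it gives off carbon dioxide, and what does that cost?

Tutor: Let us begin with the bonds. C7-N9 forms. C7-C2 breaks, N9-O3 breaks and C5-O4 breaks. That makes four bonds that change as drawn, one new and three lost. The step is `O=[N+]([O-])c1cccc(-c2cc[c:7](-[c:2]3[n:9][o:3][c:5](=O)[o:4]3)cn2)c1>>O=[C:5]=[O:3].O=[N+]([O-])c1cccc(-c2cc[c:7]([N:9]=[C:2]=[O:4])cn2)c1`. The step drawn here, read from left to right, is a loss of carbon dioxide from a dioxazolone to an isocyanate (the Lossen type).

Read the left side atom by atom. The five-membered ring holds C2, N9, O3, C5 and O4. Inside that ring, C2 is bonded to N9 and O4, and outside it C2 is bonded to C7. C7 belongs to the six-membered ring that contains a nitrogen atom, and this ring also carries a benzene ring with a nitro group. The nitro group is drawn alike on both sides. C5 sits between O3 and O4 and carries a doubly bonded oxygen outside the ring.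

Now the right side. C5 has gone off with O3 and its outer oxygen as carbon dioxide. C7 is bonded to N9, N9 is bonded to C2, and C2 carries O4. So C2 keeps both N9 and O4, and C7 ends up on the nitrogen in place of the carbon.

To follow this with numbers we need a footing. For all that comes, barriers are counted from the minimum at the reactant end of the path; unless something else is named they are given in electronic energy, in the gas phase, at B3LYP-D3(BJ)/def2-SVP. Also, by bond order is meant the Wiberg bond order in the IAO basis.

Where does the transition state lie? The transition state lies at 37% of the stretch of the path in which the bonds change. Look there at N9 with O3, at C5 with O4, and at C7 with its two partners, N9 and C2. At 37% of the stretch of the path in which the bonds change the electronic energy at B3LYP-D3(BJ)/def2-SVP in the gas phase is 41.8 kcal/mol above the minimum at the reactant end of the path, with C7-N9 at 2.15 Å (bond order 0.16), C7-C2 at 1.52 Å (0.86), N9-O3 at 1.92 Å (0.36), C5-O4 at 2.16 Å (0.18).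

The calculation gives a barrier of 41.8 kcal/mol in electronic energy above the minimum at the reactant end of the path at B3LYP-D3(BJ)/def2-SVP in the gas phase. Beside it stands a barrier of 44.5 kcal/mol in electronic energy above the minimum at the reactant end of the path at ωB97M-V/def2-TZVP//B3LYP-D3(BJ)/def2-SVP in the gas phase.

How far have the bond changes come at this saddle point? Judged by how far the bond changes have come at the transition state, 45% on average (under 40% early, over 60% late), the transition state is central; the per cent of the stretch says where it lies on the way, which is another measure.

Do the four bonds change together or one after the other? Along the path C7-N9 lags behind N9-O3, and along the path C7-C2 lags behind N9-O3. Along the path C5-O4 changes before C7-N9, and along the path C7-C2 lags behind C5-O4. The path has a single stage.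

Next look at C7 again, with its bonds to N9 and C2. At 100% of the stretch of the path in which the bonds change the electronic energy at B3LYP-D3(BJ)/def2-SVP in the gas phase is 16.4 kcal/mol below the minimum at the reactant end of the path, with C7-N9 at 1.44 Å (bond order 0.94), C7-C2 at 2.04 Å (0.08), N9-O3 at 2.72 Å (0.00), C5-O4 at 2.59 Å (0.01).

Note that the point at 100% of that stretch is not the path's end: its energy stands 30.7 kcal/mol above the minimum at the product end of the path. In the calculation, the step as drawn has a reaction energy of -47.1 kcal/mol in electronic energy between the minima at the two ends of the path at B3LYP-D3(BJ)/def2-SVP in the gas phase.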